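`CC(=O)[N-:5][N+:6](C)=[CH2:2].CO[CH:9]=[CH2:4]`

The bonds to be made are C2-C9 and N5-C4, while C2-N6 and C9-C4 each drop to a single bond, as the labelled reaction shows: `CC(=O)[N-:5][N+:6](C)=[CH2:2].CO[CH:9]=[CH2:4]>>CO[C@@H:9]1[CH2:2][N:6](C)[N:5](C(C)=O)[CH2:4]1`. The step drawn here, read from left to right, is a 1,3-dipolar cycloaddition of an azomethine imine to an alkene. The dipole is a chain of three atoms, C2, N6 and N5. C2 is a methylene carbon, double-bonded to N6; N6 bears a formal positive charge and a methyl group and is singly bonded to N5, which bears a formal negative charge and an acetyl group. The alkene is methyl vinyl ether. Its carbon C9 bears the methoxy group and one hydrogen, and its carbon C4 is a terminal methylene with two hydrogens. New in the product is a saturated five-membered ring of three carbons and two adjacent nitrogens, and the product carries no formal charge. In this ring C9 is a stereocentre that bears the methoxy group and one hydrogen, and it stands between the methylene carbons C2 and C4; N6 bears the methyl group and N5 the acetyl group. The two barriers are taken from the separated molecules; one level serves throughout, B3LYP-D3(BJ)/def2-SVP, for geometries and harmonic frequencies too; free energies are for ideal gases at 1 atm each, 298.15 K; in this class two molecules meet at the saddle point. A free energy of activation holds more than the electronic barrier: the changes in zero-point energy and thermal enthalpy, and the entropy change times minus the temperature. In free energy the barrier of this step reads 25.0 kcal/mol, in electronic energy 11.5 kcal/mol: they differ by the correction, +13.5 kcal/mol. +13.2 kcal/mol is the entropy term by itself: where two molecules moved and turned freely, one unit does so at the saddle point, and the rest has become vibration. +14.6 kcal/mol is the median correction over 101 of the class's steps, and +13.8 kcal/mol to +15.4 kcal/mol holds four in five of them; the step told here lies under that range. The rule to carry over: electronic barrier plus 14.6 kcal/mol gives the barrier in free energy, within 0.8 kcal/mol for at least four in five counted steps. Checked on this step itself: 26.1 kcal/mol from the rule, 25.0 kcal/mol from the calculation, a distance of 1.1 kcal/mol, outside the margin.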